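A: The forecaster thought of an exchange on seeing `C[O:6][C@H:5]1[CH2:7][O:8][C@H]1C` next to `C[O:6][CH2:7][C@H:5]1[O:8][C@H]1C`. Read off the drawings, the ring oxygen O8 leaves the methylene carbon C7 and goes to C5. The methoxy oxygen O6 makes the opposite trip, from C5 to C7.

B: Spell out the bonds, please.

A: O6-C7 forms and C5-O8 forms. C7-O8 breaks and O6-C5 breaks. The ring of four atoms in the starting ether becomes a ring of three atoms in the product, and the methoxy group ends up on a side arm.

B: What did the forecaster make of the saddle point?

A: The forecaster pictured each oxygen bridging both carbons on its way across. It reasoned that oxygen should be a poor bridging atom and that the carbon-oxygen bonds to be given up should be strong. It also argued that no charge separation, no base and no surrounding medium would help. From all this the forecaster concluded that the barrier should be that of a hot thermal rearrangement.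

B: And where along the way would it sit?

A: The forecaster assumed that the two rings should cost about the same, so the step was expected to be close to thermoneutral. A transition state at the midpoint was therefore expected. The two partial bonds to O6 were expected to be almost equal in length and stretched beyond a normal single bond, and the breaking one was guessed to be marginally the shorter.

B: Then to the optimised geometry. What does O6 look like while it is between its two carbons?

A: Toward its new carbon the saddle point has an O6-C7 distance of 1.89 Å at the transition state, on the way to an O6-C7 distance of 1.41 Å at the product end of the path. The blind forecast of 1.98 Å for O6-C7 at the transition state was 0.09 Å too long, which counts as a hit.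

B: And on the side that O6 is leaving?

A: That bond starts from an O6-C5 distance of 1.40 Å at the reactant end of the path, and the computed structure shows an O6-C5 distance of 1.71 Å at the transition state. For this second contact of O6, the forecast of 1.95 Å for O6-C5 was 0.24 Å too long.

B: What about the ring oxygen?

A: For O8, C7-O8 at the transition state, 2.30 Å, is longer than C5-O8, 1.98 Å.

B: Lengths are one gauge. How far have the bonds changed in bond order?

A: A word on definitions: the bond orders are of Wiberg's kind, in the IAO basis and the charges are IAO charges, at B3LYP-D3(BJ)/def2-SVP. On the methoxy side, O6-C7 has covered 45% of the way to its product bond order at the transition state, and O6-C5 has covered 45% of the way to its product bond order. On the ring side, C7-O8 has covered 72% of the way to its product bond order, while C5-O8 has covered 26% of the way to its product bond order.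

B: Does O8 carry charge while it is between carbons?

A: The calculation assigns -0.43 e on O8 at the reactant end of the path and -0.59 e on O8 at the transition state. On O6 it is -0.38 e on O6 at the reactant end of the path and -0.38 e on O6 at the transition state.

B: And the four bonds as a whole?

A: Across the set, the four forming and breaking bonds have made 47% of their change in bond order on average. As to where the saddle point lies, the blind forecast that the transition state would be central holds: the transition state is central.

B: Is there any pause on the way?

A: The path runs in one stage.

B: Now the energies. State the convention before you give one.

A: Here it is: energies are given in electronic energy at ωB97M-V/def2-TZVP//B3LYP-D3(BJ)/def2-SVP in the gas phase, unless something else is named, and a barrier is counted from the minimum at the reactant end of the path. Between the two ethers the calculation finds a reaction energy in electronic energy between the minima at the two ends of the path at ωB97M-V/def2-TZVP//B3LYP-D3(BJ)/def2-SVP in the gas phase that comes to 4.6 kcal/mol. At this level, the step is more uphill than the forecaster's guess of close to thermoneutral.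

B: How high is the climb?

A: The double shift comes with an 84.5 kcal/mol barrier in electronic energy above the minimum at the reactant end of the path at ωB97M-V/def2-TZVP//B3LYP-D3(BJ)/def2-SVP in the gas phase. The blind forecast of 52.0 kcal/mol for the barrier in electronic energy above the minimum at the reactant end of the path at ωB97M-V/def2-TZVP//B3LYP-D3(BJ)/def2-SVP in the gas phase was 32.5 kcal/mol too low.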